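`C[C:1](C)=[CH:3]O.[H]/N=[C:6](/C)[NH2:4]`

Which bonds have to be made and broken among C1, C3, N4 and C6? Look at the reaction as drawn: `C[C:1](C)=[CH:3]O.[H]/N=[C:6](/C)[NH2:4]>>[H]/N=[C:6](/C)[CH:3](O)[C:1](C)(C)[NH2:4]`. This step is classed by the bonds that change in it: a carbon-carbon bond forms, a carbon-nitrogen bond forms, a carbon-nitrogen bond breaks and a carbon-carbon double bond becomes a single bond; the other members are steps that start from two molecules, taken from a public data set and computed anew, that share this pattern. In the steps of one class the same bonds change and the same ones share an atom; the members have at most 10 non-hydrogen atoms.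

Start with what you are given. One molecule is an enol: C1 carries two methyl groups and is doubly bonded to C3, and C3 carries a hydroxyl group and one hydrogen. The other is an amidine: C6 carries a methyl group, a doubly bonded nitrogen with its hydrogen, and the amino nitrogen N4. What must happen to these atoms? C6-C3 forms, joining the amidine carbon to the oxygen-bearing end of the enol. N4-C1 forms, joining the amino nitrogen to the end of the enol with the two methyl groups. C6-N4 breaks, and C1-C3 drops to a single bond. Which ring appears at the saddle point? C1, C3, C6 and N4 are the reacting atoms, and there they form a ring of four atoms. And what is new in the product? It is an open chain in which C1 now bears the amino group N4, two methyl groups and C3, while C3 bears C6, a hydroxyl group and a hydrogen. C6 now bears C3, its methyl group and its doubly bonded nitrogen.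

Counted from the separated molecules: electronic energies, gas phase, geometries from B3LYP-D3(BJ)/def2-SVP throughout. From B3LYP-D3(BJ)/def2-SVP to ωB97M-V/def2-TZVP this step's barrier goes from 50.6 kcal/mol to 54.5 kcal/mol: by +3.9 kcal/mol. Eight of ten of the 217 steps of its class computed alike show a move between +2.1 kcal/mol and +5.5 kcal/mol, with a median of +3.7 kcal/mol: this step lies inside that span. Take the barrier at B3LYP-D3(BJ)/def2-SVP of a next step computed alike and add the median of its class; the barrier at ωB97M-V/def2-TZVP should lie within 1.8 kcal/mol of that: in the class itself that held for eight of ten or more of the steps. With nothing added this step's barriers at B3LYP-D3(BJ)/def2-SVP and at ωB97M-V/def2-TZVP lie 3.9 kcal/mol apart; adding the median gives 54.3 kcal/mol and leaves 0.2 kcal/mol: within the allowance. This step is one of the 217 steps counted.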